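Start with the two molecules as drawn. The diene `CO[C:3]1=[CH:8]C[CH:7]=[CH:1]1` is a five-membered carbon ring in which C3 carries a methoxy group; C3 is double-bonded to C8, C1 is double-bonded to C7, and C3 and C1 are joined by a single bond. A methylene group links C8 and C7 on the other side of the ring. The partner `N#C/[CH:5]=[CH:6]/C#N` is an alkene, C5 and C6, with one cyano group on each carbon, placed trans.

In the product `CO[C:3]1=[CH:1][C@H:7]2C[C@@H:8]1[C@H:5](C#N)[C@H:6]2C#N` the ends of the diene have been tied to the alkene. C8-C5 forms and C7-C6 forms. C8-C3 drops to a single bond, C1-C7 drops to a single bond, C5-C6 drops to a single bond, and C3-C1 rises to a double bond that still bears the methoxy group. At the transition state the reacting atoms form a ring of six atoms. The methylene group ends up as a one-carbon bridge between C7 and C8.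

How high is the barrier of this step? And which number is meant when somebody quotes it? One saddle point can be described by several kinds of energy, and the convention has to be fixed before anything is quoted: unless something else is named, an energy here is an electronic energy at ωB97M-V/def2-TZVP on geometries from B3LYP-D3(BJ)/def2-SVP in the gas phase, and a barrier is counted from the separated molecules.

For the approach of the two molecules the calculation finds a barrier in electronic energy above the separated molecules at ωB97M-V/def2-TZVP//B3LYP-D3(BJ)/def2-SVP in the gas phase that comes to 8.8 kcal/mol. That is the bare starting value. As for the vibrational ground state, going from electronic energy to electronic energy with zero-point energy at B3LYP-D3(BJ)/def2-SVP in the gas phase raises the barrier, counted from the separated molecules, by 1.9 kcal/mol. With thermal terms included, the same saddle point has a barrier in enthalpy above the separated molecules at ωB97M-V/def2-TZVP//B3LYP-D3(BJ)/def2-SVP in the gas phase that comes to 10.0 kcal/mol.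

What happens on the way to free energy, where two molecules become one species? Here going from electronic energy to free energy (harmonic, 1 atm) at B3LYP-D3(BJ)/def2-SVP in the gas phase raises the barrier, counted from the separated molecules, by 14.7 kcal/mol. The computed result is a barrier in free energy (harmonic, 1 atm) above the separated molecules at ωB97M-V/def2-TZVP//B3LYP-D3(BJ)/def2-SVP in the gas phase that comes to 23.5 kcal/mol. If the soft vibrations are handled differently, the saddle point shows a barrier in free energy (low modes after Grimme, 1 atm) above the separated molecules at ωB97M-V/def2-TZVP//B3LYP-D3(BJ)/def2-SVP in the gas phase that comes to 24.0 kcal/mol.

One choice is left. The standard state of a free energy for dissolved species is a fixed reference concentration of one mole per litre for every species, in place of the reference pressure used for a gas. With the harmonic treatment kept, the step then has a barrier in free energy (harmonic, 1 M) above the separated molecules at ωB97M-V/def2-TZVP//B3LYP-D3(BJ)/def2-SVP in the gas phase that comes to 21.6 kcal/mol.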